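`CC(=O)[N-:6][N+:1](C)=[CH2:7].C[C:4](C#N)=[CH2:8]`

Which bonds have to be made and broken between N6, C4, C7 and C8? Read them off the step as drawn: `CC(=O)[N-:6][N+:1](C)=[CH2:7].C[C:4](C#N)=[CH2:8]>>CC(=O)[N:6]1[N:1](C)[CH2:7][CH2:8][C@:4]1(C)C#N`. As drawn, from left to right, this step is a 1,3-dipolar cycloaddition of an azomethine imine to an alkene.

You have two bonds to make: C7-C8 and N6-C4. And what is gone on the product side? The double bond C7-N1 drops to a single bond, and the double bond C8-C4 drops to a single bond.

Now, what are you starting from? On the left stands the azomethine imine. Its N6 carries the negative formal charge and an acetyl group, its N1 carries the positive formal charge and a methyl group, and its C7 is a methylene end. Beside it stands the alkene, with a methylene end at C8, while C4 bears a methyl group and a cyano group.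

And what do you get on the right? You get one neutral molecule built on a five-membered ring of N6, N1, C7, C8 and C4, with the formal charges on N6 and N1 gone. What sits at the reacting atoms? C7 and C8 are both ring methylene groups, and C4 is a stereocentre, its configuration fixed in the drawing, bonded to N6, C8, the methyl group and the cyano group.

The comparison is of electronic energies in the gas phase; one set of geometries, optimised at B3LYP-D3(BJ)/def2-SVP, serves both levels; by reaction energy is meant the difference between the separate, relaxed molecules of the two sides. The reaction energy of this step is -42.3 kcal/mol at M06-2X/def2-TZVP, -45.3 kcal/mol at ωB97M-V/def2-TZVP; the shift is -3.0 kcal/mol. Within the class, over 238 counted steps, the median shift is -2.9 kcal/mol, with eight of ten between -3.4 kcal/mol and -2.3 kcal/mol; among those counted, this step lies inside that span. For a further step of this class, the reaction energy at ωB97M-V/def2-TZVP is estimated as the one at M06-2X/def2-TZVP less 2.9 kcal/mol, usually to within 0.6 kcal/mol, as far as that span reaches from the median; it is the shift's spread that the margin measures: how near either level comes to the true value is another matter. This step by the rule: -42.3 kcal/mol less 2.9 kcal/mol comes to -45.2 kcal/mol, against -45.3 kcal/mol at ωB97M-V/def2-TZVP; the difference, 0.1 kcal/mol, is inside the margin.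

How often such an estimate holds was counted on some computed cases of the class; for further cases it may hold less often.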